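`C=C/[CH:1]=[N+:9](\C)[CH2-:8].C[C:5]#[C:6]C(F)(F)F>>C=C[C@H:1]1[N:9](C)[CH2:8][C:5](C)=[C:6]1C(F)(F)F`

`C=C/[CH:1]=[N+:9](\C)[CH2-:8].CS[C:6]#[C:5]C>>C=C[C@H:1]1[N:9](C)[CH2:8][C:5](C)=[C:6]1SC`

One class holds both reactions shown: taken from left to right as drawn, either one is a 1,3-dipolar cycloaddition of an azomethine ylide to an alkyne.

One swap separates the two reactions: the group on C6 is trifluoromethyl in the trifluoromethyl member and methylthio in the methylthio member. Left-hand side, both members: two molecules. One is the ylide, a chain of C1, N9 and C8 with a double bond C1-N9, a positive formal charge on N9, a negative formal charge on C8 and a vinyl group on C1. The other is the alkyne, with a triple bond C6-C5, a methyl group on C5 and the swapped group on C6. Right-hand side, both members: one molecule, built on a ring of five atoms, C1, N9, C8, C5 and C6. Two bonds are new there, C1-C6 and C8-C5. No pair of atoms bonded on the left is parted on the right, but C1-N9 drops to a single bond, C6-C5 is a double bond where the alkyne has a triple one, and the formal charges on N9 and C8 are gone. The swapped group sits directly on an atom whose bonds change, on both sides. In the alkyne, C6 carries it at one end of the triple bond. In the ring, C6 carries it too, along with the new bond to C1 and the double bond to C5.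

Lower means further towards the negative; at 1.0 kcal/mol or less apart, two reaction energies are too close to call; right-hand side less left-hand side, taken between the separate, relaxed molecules of the two sides: that is either member's reaction energy; what is compared throughout is the reaction energy at B3LYP-D3(BJ)/def2-SVP in the gas phase; the structures of reactants and products were optimised once, at B3LYP-D3(BJ)/def2-SVP, and their harmonic frequencies come from that level too; each free energy is that of ideal gases at 1 atm and 298.15 K; a product that is one molecule has less free motion than the two reactants had, and only the free energy counts that loss of entropy.

The trifluoromethyl member's reaction energy in electronic energy amounts to -81.4 kcal/mol, the methylthio member's to -78.1 kcal/mol: the trifluoromethyl member is lower in reaction energy by 3.3 kcal/mol.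

In free energy, -63.6 kcal/mol is computed as the reaction energy of the trifluoromethyl member, -59.0 kcal/mol as that of the methylthio member: a difference of 4.6 kcal/mol, and the trifluoromethyl member lies lower.

Run the methylthio member's reaction forwards and the trifluoromethyl member's backwards, on paper: the energy of that exchange is the methylthio member's reaction energy less the trifluoromethyl member's.

From electronic energy to free energy, +17.8 kcal/mol is the shift of the trifluoromethyl member's reaction energy and +19.1 kcal/mol that of the methylthio member's; the difference between the two changes by 1.3 kcal/mol, from +3.3 kcal/mol to +4.6 kcal/mol.

The count for this class covers 545 pairs built from 374 reactions: signs aside, the median is 17.7 kcal/mol for a reaction energy's shift and 0.7 kcal/mol for a difference's change, and 1.6 kcal/mol bounds the change in eight pairs out of ten; ranking is possible in electronic energy for 468 pairs: in free energy the ranking comes out the same in 429, opposite in none, too close to call in 39; this pair is part of that count.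

For one more pair from the class, take the difference as it stands in electronic energy and use that value in free energy: eight pairs out of ten stay within 1.6 kcal/mol; in 429 of the 468 ranked pairs the lower member stays the same; the 0.7 kcal/mol of a difference compares with 17.7 kcal/mol for a reaction energy on its own: at least double; the accuracy of the harmonic treatment is not what these counts test.

For this pair the rule is off by 1.3 kcal/mol, a miss within the 1.6 kcal/mol that covers eight pairs in ten; in electronic energy as in free energy, the lower reaction energy belongs to the trifluoromethyl member.

How often such an estimate holds was counted on some computed cases of the class; for further cases it may hold less often.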